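On seeing the structures, the forecaster thought of a formyl group that changes partners inside a small ring of carbons. What do the drawings themselves say? The reactant is `[H]/N=[C:4](\[CH:3]=O)[CH2:5][C:9](=O)CC`. In it C4 carries the imine nitrogen, the formyl carbon C3 and the methylene carbon C5, and C5 is bonded to the ketone carbon C9. The products are `N=[C:4]=[CH2:5]` and `CC[C:9](=O)[CH:3]=O`. Setting the two sides beside each other, C9-C3 forms, while C5-C9 breaks and C4-C3 breaks. The reacting atoms C3, C4, C5 and C9 form a ring of four atoms at the transition state.

How high should the barrier be? The forecaster reasoned that a ring this small gives weak orbital overlap for the shift of the formyl group. It reasoned that the cumulated chain growing at C4 and C5 would be costly as well. The forecaster thought the nitrogen lone pair could feed some electron density toward C4, and that the ketone oxygen could accept some as C3 approached. Such help was expected to be limited, and the barrier was expected to lie above that of ordinary pericyclic reactions.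

Where should the transition state sit? The forecaster assumed that the products would lie above the reactant, and it reasoned that this would pull the transition state toward the product side. Its committed guess was nevertheless a central one. The forecaster pictured C4-C3 as clearly stretched, and it expected C9-C3 to be slightly shorter than that.

What has to be known before any number can be weighed is where the numbers come from.

The RGD1 data set reports no path followed from this saddle point at a DFT level; it assigned the saddle point to this reaction with a trained classifier. The saddle point and the energies are the set's: electronic energies at B3LYP-D3/TZVP in the gas phase, each side as the set optimised it, each molecule on its own. Ours, at B3LYP-D3(BJ)/def2-SVP on the set's geometries, are the bond orders (Wiberg, IAO basis) and the IAO charges.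

The geometry is the thing to ask about at the outset of the checking. For the forming bond, the optimised saddle point has C9-C3 measuring 1.78 Å at the transition state. On this distance, the forecast of 2.05 Å for C9-C3 was 0.27 Å too long. What of the bond from which the formyl carbon departs? The same structure shows C4-C3 measuring 2.29 Å. The forecast of 2.10 Å for C4-C3 was 0.19 Å too short. The third bond of the ring remains to be placed, and here C5-C9 at the transition state, 1.63 Å, is shorter than C4-C3, 2.29 Å.

Lengths alone do not say how much bonding is left, and bond orders answer that question. The analysis assigns a bond order of 0.61 for C9-C3 at the transition state and a bond order of 0.17 for C4-C3. For the ketone-side bond it assigns a bond order of 0.79 for C5-C9, and for the bond that becomes part of the cumulated chain a bond order of 1.14 for C5-C4. How far has each bond come as a share of its whole change? Bond by bond: C9-C3 has made 65% of its change in bond order, and C4-C3 has made 83% of its change in bond order. For the remaining one, C5-C9 has made 17% of its change in bond order. Two comparisons are settled by these shares: at the transition state, C9-C3 is further along than C5-C9, and at the transition state, C4-C3 is further along than C5-C9. How evenly do the changes run? The measure for that is a synchronicity of 0.66 at the transition state. As a whole, the three forming and breaking bonds have made 55% of their change in bond order on average at the transition state. As to the position of the saddle point, the blind forecast that the transition state would be central holds: the transition state is central.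

Only now do the energies come in. How do the two sides stand to each other? The data set has a reaction energy that comes to 32.3 kcal/mol. For the way back it has a reverse barrier of 46.9 kcal/mol above the separate products. And the forward climb? The calculation finds a barrier above the reactant that comes to 79.3 kcal/mol. Regarding that height, the blind forecast of 52.0 kcal/mol for the barrier was 27.3 kcal/mol too low.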